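In `C[C:3](C)=[S+:4][O-:1].FC(F)(F)c1ccc([C:5]#[CH:7])cc1>>C[C:3]1(C)[S:4][O:1][C:5](c2ccc(C(F)(F)F)cc2)=[CH:7]1`, the bonds to be made are C3-C7 and O1-C5, and the drawing has no bond that has to be broken. As drawn, from left to right, this step is a 1,3-dipolar cycloaddition of a sulfine (a thiocarbonyl oxide) to an alkyne. The left-hand molecule is the sulfine: C3 carries two methyl groups and a double bond to S4, S4 bears the positive formal charge, and O1, singly bonded to S4, bears the negative one. The partner is a terminal alkyne, with a triple bond between C5 and C7. Its C7 carries a hydrogen atom, and its C5 carries a benzene ring with a trifluoromethyl group at the position para to the alkyne. The two ends of the sulfine, C3 and O1, are the atoms that bond to the alkyne carbons: C3 joins the hydrogen-bearing C7, and O1 joins the aryl-bearing C5. C3-S4 drops to a single bond. C7-C5 drops to a double bond. The product as drawn carries no formal charges and has a ring of five atoms, made up of C3, S4, O1, C5 and C7. Its C3 has four single bonds, its S4 has two single bonds, and its O1 links sulfur to a carbon of the remaining double bond. Every barrier here is an electronic energy at B3LYP-D3(BJ)/def2-SVP; the zero of every barrier is the separated molecules; nothing was optimised in a solvent model: the gas-phase geometries are kept, and the energy in such a model is computed on them as they are. This step has a barrier of 12.8 kcal/mol in the gas phase and one of 14.6 kcal/mol in a conductor-like polarizable continuum model of acetonitrile, a shift of +1.8 kcal/mol with the change of medium. Across the 695 steps counted in this class, the shifts centre on a median of +3.1 kcal/mol, with eight of ten inside +1.5 kcal/mol to +4.2 kcal/mol; this step, itself counted, lies within that span. Turning to a further step of this class, the class's rule gives that step's barrier in the conductor-like model of acetonitrile as the one in the gas phase plus 3.1 kcal/mol, the margin being 1.6 kcal/mol, the farthest that the span runs from its median; what the margin covers is the shift's spread among the counted steps, not a model's error; with 1.6 kcal/mol of margin on 3.1 kcal/mol, eight cases of ten share the sign of the shift, while its size runs from +1.5 kcal/mol to +4.2 kcal/mol. Taking this step as the case, 12.8 kcal/mol plus 3.1 kcal/mol is 15.9 kcal/mol; in the conductor-like model of acetonitrile the calculation finds 14.6 kcal/mol, a distance of 1.3 kcal/mol, inside the margin; without the 3.1 kcal/mol of the rule the gap is 1.8 kcal/mol. Oxidised sulfur needs a larger basis than def2-SVP. This step's gas-phase barrier is better taken from ωB97M-V/def2-TZVP, which on the same geometries gives 23.3 kcal/mol.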